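The two molecules are `Fc1cccc([C:1]#[N+:3][O-:5])c1` and `C[C:4]1=[CH:6]C1`. In the nitrile oxide, C1 is triply bonded to N3, N3 carries the formal positive charge and O5 the negative one, and C1 is attached to a benzene ring with a fluorine meta to that attachment. In the cyclopropene, C4 and C6 share the double bond of a three-membered ring; C4 bears a methyl group, C6 bears a hydrogen, and a methylene carbon joins the two.

The product is `C[C@@:4]12C[C@@H:6]1[C:1](c1cccc(F)c1)=[N:3][O:5]2`. Reading one drawing against the other, C1-C6 forms and O5-C4 forms. The triple bond C1-N3 drops to a double bond, and C6-C4 drops to a single bond. The three-membered ring stays intact and is now fused to the new heterocycle along C6-C4. The carbon end of the nitrile oxide has gone to the hydrogen-bearing carbon, and the oxygen end to the methyl-bearing one. At the transition state the reacting atoms C1, N3, O5, C4 and C6 form a ring of five atoms.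

Several things are open. How many stages does the path have? Where on it does the transition state lie? Where do the two new bonds stand at given points? How high is the barrier?

The conventions come ahead of any number: bond orders are Wiberg bond orders in the IAO basis, and unless something else is named, an energy here is an electronic energy at B3LYP-D3(BJ)/def2-SVP in the gas phase, and a barrier is counted from the complex of the two partners.

On the number of stages, the path runs in one stage.

Now the path itself, from the reactant end. The things to look at are the two gaps that have to close, from C1 to C6 and from O5 to C4, along with the energy. Close to the start of the stretch, 3% into the stretch of the path in which the bonds change, the electronic energy at B3LYP-D3(BJ)/def2-SVP in the gas phase stands at 8.6 kcal/mol above the complex of the two partners; C1-C6 is 2.53 Å long (bond order 0.07), O5-C4 is 2.65 Å long (0.05).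

Where does the top of the profile come? In the calculation, the transition state comes at 22% of the stretch of the path in which the bonds change. Judged by how far the bond changes have come, the transition state is early.

The next place to look lies just beyond the top, with the same two distances and their bond orders in view. There, 26% into the stretch of the path in which the bonds change, the electronic energy at B3LYP-D3(BJ)/def2-SVP in the gas phase stands at 11.7 kcal/mol above the complex of the two partners; C1-C6 is 2.23 Å long (bond order 0.28), O5-C4 is 2.44 Å long (0.18).

How do the two new bonds go on from there? For the carbon-carbon bond, C1-C6 reaches half of its change at 39% of the stretch of the path in which the bonds change. For the carbon-oxygen bond, O5-C4 reaches half of its change at 53% of that stretch.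

What remains is the height of the barrier. The path's own profile has an 11.8 kcal/mol barrier in electronic energy above the complex of the two partners at B3LYP-D3(BJ)/def2-SVP in the gas phase. A single-point energy on the same geometries yields a 14.2 kcal/mol barrier in electronic energy above the complex of the two partners at ωB97M-V/def2-TZVP//B3LYP-D3(BJ)/def2-SVP in the gas phase.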